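`N#Cc1cccc([C:9](=[O:5])[CH2:6][SiH3:3])c1`

The bonds to be made and broken are Si3-O5, which forms, and Si3-C6, which breaks, in the reaction `N#Cc1cccc([C:9](=[O:5])[CH2:6][SiH3:3])c1>>N#Cc1cccc([C:9]([O:5][SiH3:3])=[CH2:6])c1`. On the left, Si3 carries three hydrogens and is bonded to the methylene carbon C6, which stands next to the carbonyl carbon C9. On the right, Si3 is bonded to O5. In the same step C6-C9 rises to a double bond and C9-O5 drops to a single bond. The ring and its cyano group are drawn alike on both sides.

The step drawn here, read from left to right, is a 1,3-shift of a silyl group from carbon to oxygen.

On which structures do the energies rest? The saddle point and the minima on both sides were optimised at B3LYP-D3(BJ)/def2-SVP in the gas phase, and every other level named below is a single point on those structures.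

How high does the saddle point stand above the reactant, and how far does that number differ from level to level? In what follows, unless something else is named, barriers are counted from the reactant at its lowest located minimum and given in electronic energy, in the gas phase, at B3LYP-D3(BJ)/def2-SVP. The level of the optimisation itself gives a barrier that comes to 31.2 kcal/mol above the reactant at its lowest located minimum, in electronic energy at B3LYP-D3(BJ)/def2-SVP in the gas phase.

What do the other levels make of this saddle point? The first single point comes from B3LYP/6-31G(d). It yields a barrier that comes to 29.5 kcal/mol above the reactant at its lowest located minimum, in electronic energy at B3LYP/6-31G(d)//B3LYP-D3(BJ)/def2-SVP in the gas phase. The second comes from PBE0-D3(BJ)/def2-SVP, which keeps the basis set of the optimisation and changes the functional. This single point delivers a barrier that comes to 30.0 kcal/mol above the reactant at its lowest located minimum, in electronic energy at PBE0-D3(BJ)/def2-SVP//B3LYP-D3(BJ)/def2-SVP in the gas phase. The third comes from ωB97X-D/6-311+G(d,p), with another functional and another basis set. Here the calculation returns a barrier that comes to 33.7 kcal/mol above the reactant at its lowest located minimum, in electronic energy at ωB97X-D/6-311+G(d,p)//B3LYP-D3(BJ)/def2-SVP in the gas phase.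

What of the product, at the other end of the path? The level of the optimisation arrives at a reaction energy of -5.2 kcal/mol between the reactant and the product, each at its lowest located minimum, in electronic energy at B3LYP-D3(BJ)/def2-SVP in the gas phase. The first single point brings a reaction energy of -4.4 kcal/mol between the reactant and the product, each at its lowest located minimum, in electronic energy at B3LYP/6-31G(d)//B3LYP-D3(BJ)/def2-SVP in the gas phase. From the second comes a reaction energy of -2.9 kcal/mol between the reactant and the product, each at its lowest located minimum, in electronic energy at PBE0-D3(BJ)/def2-SVP//B3LYP-D3(BJ)/def2-SVP in the gas phase. The third yields a reaction energy of -1.4 kcal/mol between the reactant and the product, each at its lowest located minimum, in electronic energy at ωB97X-D/6-311+G(d,p)//B3LYP-D3(BJ)/def2-SVP in the gas phase.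

Back at the saddle point, how far does each single point stand from the level of the optimisation, and on which side? For the first single point, with B3LYP-D3(BJ)/def2-SVP as the reference, B3LYP/6-31G(d)//B3LYP-D3(BJ)/def2-SVP gives a barrier, counted from the reactant at its lowest located minimum, that is 1.7 kcal/mol lower, in electronic energy in the gas phase. For the second, with B3LYP-D3(BJ)/def2-SVP as the reference, PBE0-D3(BJ)/def2-SVP//B3LYP-D3(BJ)/def2-SVP gives a barrier, counted from the reactant at its lowest located minimum, that is 1.2 kcal/mol lower, in electronic energy in the gas phase. For the third, with B3LYP-D3(BJ)/def2-SVP as the reference, ωB97X-D/6-311+G(d,p)//B3LYP-D3(BJ)/def2-SVP gives a barrier, counted from the reactant at its lowest located minimum, that is 2.5 kcal/mol higher, in electronic energy in the gas phase.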